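`c1ccc([C@H:4]([F:3])[CH2:9][SiH3:8])nc1>>[F:3][SiH3:8].c1ccc([CH:4]=[CH2:9])nc1`

`Fc1cccc([C@H:4]([F:3])[CH2:9][SiH3:8])c1>>Fc1cccc([CH:4]=[CH2:9])c1.[F:3][SiH3:8]`

The pair shown is made of two reactions of a single class: each time, from left to right as drawn, a four-centre beta-elimination of a 2-substituted ethylsilane.

The one change between the two reactions is the group on C4: the 2-pyridyl member carries a 2-pyridyl group there, the 3-fluorophenyl member a 3-fluorophenyl group. On the left-hand side of each stands a single molecule built on a two-carbon chain: C4 bears F3, one hydrogen and the ring, and C9, a methylene carbon, bears the silyl group through Si8. On the right-hand side stand two molecules, fluorosilane and an alkene whose carbons are C4 and C9. The right-hand side has a bond that the left-hand side lacks: Si8-F3 forms. C4-F3 and Si8-C9 break, and C4-C9 rises to a double bond. The changed group sits directly on C4, an atom whose bonds change, on both sides of the arrow. In the 2-pyridyl member the ring nitrogen stands next to the ring carbon bonded to C4, two bonds from C4. In the 3-fluorophenyl member the ring fluorine stands on the ring carbon two places along from the one bonded to C4.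

Reactants and products keep their gas-phase structures, and the solvent model is applied to these in a single-point calculation; neither the kind of energy nor the level changes: each number is an electronic reaction energy at B3LYP-D3(BJ)/def2-SVP; a difference of 1.0 kcal/mol or less is too close to call; above that, the lower reaction energy is the more negative or less positive one; right-hand side less left-hand side, taken between the separate, relaxed molecules of the two sides: that is either member's reaction energy.

For the reaction energy in the gas phase the calculation returns -7.3 kcal/mol for the 2-pyridyl member and -9.7 kcal/mol for the 3-fluorophenyl member; the two differ by 2.4 kcal/mol, with the 3-fluorophenyl member the lower.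

In a conductor-like polarizable continuum model of acetonitrile the reaction energy of the 2-pyridyl member is -8.9 kcal/mol and that of the 3-fluorophenyl member -10.1 kcal/mol: the 3-fluorophenyl member is lower in reaction energy by 1.2 kcal/mol.

The 3-fluorophenyl member's reaction energy less the 2-pyridyl member's equals the energy of an exchange on paper, in which the 3-fluorophenyl member's reaction runs forwards and the 2-pyridyl member's backwards.

Putting the conductor-like model of acetonitrile in place of the gas phase shifts the 2-pyridyl member's reaction energy by -1.6 kcal/mol and the 3-fluorophenyl member's by -0.4 kcal/mol; the difference was -2.4 kcal/mol and becomes -1.2 kcal/mol: a change of 1.2 kcal/mol.

From 103 reactions of this class 117 pairs were formed and counted: a pair's difference changes by a median of 0.3 kcal/mol, against 0.4 kcal/mol for a reaction energy alone, both as sizes; in eight pairs out of ten the change is 0.7 kcal/mol or less; a lower member can be named in the gas phase in 78 pairs: in the conductor-like model of acetonitrile the same member is lower in 75, the other in none, and the call is too close in 3; this pair was itself counted for the class.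

For a pair of the class that was not counted, the difference in the gas phase is kept as the estimate in the conductor-like model of acetonitrile, with 0.7 kcal/mol either way covering eight cases out of ten; in 75 of the 78 ranked pairs the lower member stays the same; one reaction energy alone shifts by 0.4 kcal/mol in the median, more than the 0.3 kcal/mol of a difference but short of double; whether the continuum model is right in itself, these counts do not say.

In this pair the difference changes by 1.2 kcal/mol, outside the rule's 0.7 kcal/mol; the 3-fluorophenyl member stays the lower member, in the gas phase and in the conductor-like model of acetonitrile.

How often such an estimate holds was counted on some computed cases of the class; for further cases it may hold less often.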